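What could the forecaster see? Only the drawn reaction `N[C:4](=O)[O:3]/[CH:2]=[O+:1]\[NH-:8]>>N[C:4](=O)[NH:8][O:1][CH:2]=[O:3]`, the list of bonds that change, and the question put to it. No energy, no length and no bond order from the calculation lay before it.

What do the structures themselves say? In `N[C:4](=O)[O:3]/[CH:2]=[O+:1]\[NH-:8]` the carbon C2 bears two oxygens. O1 carries a formal positive charge and is bonded to N8, which carries a formal negative charge. O3 links C2 to the carbonyl carbon C4, and C4 also holds an amino group. In `N[C:4](=O)[NH:8][O:1][CH:2]=[O:3]` both formal charges are gone. N8-C4 forms and C4-O3 breaks. The atoms N8, O1, C2, O3 and C4 close a ring of five atoms at the transition state.

Where on the path would the saddle point lie? The forecaster reasoned that a reactant with opposite formal charges on neighbouring atoms should stand high in energy. It reasoned that the neutral product should lie well below it. From such a release of energy, with the anionic nitrogen as nucleophile inside the same molecule, an early transition state was expected.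

How high would the barrier be? The forecaster expected a low one for the same reasons. It thought that the amino group on C4 would blunt the electrophilic carbon and should keep the barrier from vanishing.

What would the two bonds look like at the saddle point? The forecaster expected the new bond from nitrogen to carbon to be still long. The breaking bond from carbon to oxygen should, it guessed, be stretched only somewhat beyond its ester value.

What does the calculation give for the geometry? The saddle point shows lengths of 2.46 Å for N8-C4 and 1.56 Å for C4-O3 at the transition state. For reference, the calculation places C4-O3 at 1.39 Å at the reactant end of the path and N8-C4 at 1.43 Å at the product end of the path. The motion across the saddle point has a single imaginary frequency of 438i cm-1, and N8-C4 makes up 81% of the stretching of the two forming and breaking bonds in the imaginary mode.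

How far have the bonds changed there? A word on terms: by bond order is meant the Wiberg bond order in the IAO basis, by charge the IAO charge, at B3LYP-D3(BJ)/def2-SVP. The calculation finds that N8-C4 has made 16% of its change in bond order at the transition state and that C4-O3 has made 29% of its change in bond order. Further, on average the two forming and breaking bonds stand at 22% of their change in bond order, and along the path the bonds change in one stage.

What are the energies? By convention, the level is M06-2X/def2-TZVP//B3LYP-D3(BJ)/def2-SVP in the gas phase and the energies are given in electronic energy, unless something else is named; a barrier is counted from the minimum at the reactant end of the path. The calculation gives an 11.4 kcal/mol barrier in electronic energy above the minimum at the reactant end of the path at M06-2X/def2-TZVP//B3LYP-D3(BJ)/def2-SVP in the gas phase. For the whole step it gives a reaction energy of -62.7 kcal/mol in electronic energy between the minima at the two ends of the path at M06-2X/def2-TZVP//B3LYP-D3(BJ)/def2-SVP in the gas phase.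

Now the verdicts, one at a time. On the place of the saddle point: the blind forecast that the transition state would be early holds: the saddle point is early. On the new bond: the blind forecast of 1.98 Å for N8-C4 at the transition state came out 0.48 Å too short. On the breaking bond: the forecast of 1.50 Å for C4-O3 came out 0.06 Å too short, which counts as a hit. On the height of the climb: the blind forecast of 8.0 kcal/mol for the barrier in electronic energy above the minimum at the reactant end of the path at M06-2X/def2-TZVP//B3LYP-D3(BJ)/def2-SVP in the gas phase came out 3.4 kcal/mol too low.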